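Note to self, start with what sits at the reacting atoms in `C/[C:4](=[CH:8]/[C:2](c1cccc(F)c1)=[O:6])[O:5][SiH3:3]>>C[C:4](/[CH:8]=[C:2](/c1cccc(F)c1)[O:6][SiH3:3])=[O:5]`. The step drawn here, read from left to right, is a 1,5-shift of a silyl group between the two oxygens of a silyl enol ether of a 1,3-dicarbonyl compound. In the reactant, C4 carries a methyl group, O5 and a double bond to C8. O5 bears the silyl group, whose silicon, Si3, also carries three hydrogens. C8 has one hydrogen and links C4 to C2. C2 is a ketone carbon: it has a double bond to O6 and bears a phenyl ring with a fluorine meta to the point of attachment. The product is a methyl ketone at C4, and C2, with its aryl group, is now the enol carbon bearing O6 and the silyl group. Si3 passes from O5 to O6: O6-Si3 forms and O5-Si3 breaks. On the side of the methyl group, C4-O5 rises to a double bond and C8-C4 drops to a single bond. On the side of the aryl group, C2-C8 rises to a double bond and O6-C2 drops to a single bond. A solvent model enters by single points alone, on the geometries optimised in the gas phase; barriers are told in electronic energy, at B3LYP-D3(BJ)/def2-SVP; barriers are heights above the reactant at its lowest located minimum. This step has a barrier of 3.3 kcal/mol in a conductor-like polarizable continuum model of acetonitrile and one of 3.1 kcal/mol in the SMD (solvation model based on density) continuum model of acetonitrile, a shift of -0.2 kcal/mol with the change of model. Taking the 171 counted steps of the class together, eight of ten shifts lie from -0.3 kcal/mol to -0.2 kcal/mol, around a median of -0.2 kcal/mol; this step is one of the counted; it lies at the upper edge of that span. Should a further step of the class come up, the barrier in the conductor-like model of acetonitrile less 0.2 kcal/mol serves as the estimate of the one in the SMD model of acetonitrile, in most cases within 0.1 kcal/mol (so far does the span reach from its median); no error of a continuum model is in that margin, only the spread of the shift. For the step at hand, 3.3 kcal/mol less 0.2 kcal/mol gives 3.1 kcal/mol, the very value computed in the SMD model of acetonitrile, to the tenth; had nothing been taken off, 0.2 kcal/mol would lie between the two.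

How often such an estimate holds was counted on some computed cases of the class; for further cases it may hold less often.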